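`CC(C)(C)O[C@@H:7]1[CH:8]=[CH:4][CH2:9][S:3]1(=O)=O>>CC(C)(C)O/[CH:7]=[CH:8]/[CH:4]=[CH2:9].O=[S:3]=O`

`CC(C)(C)[C@@H:7]1[CH:8]=[CH:4][CH2:9][S:3]1(=O)=O>>CC(C)(C)/[CH:7]=[CH:8]/[CH:4]=[CH2:9].O=[S:3]=O`

As drawn, from left to right, either reaction is a cheletropic loss of sulfur dioxide from a 3-sulfolene to a diene.

Same core in both: the reactant is a five-membered ring of one sulfur and four carbons, with two oxygens doubly bonded to the sulfur and one carbon-carbon double bond in the ring. Going round from sulfur, the ring reads S3, C7, C8, C4, C9. The ring double bond is C8-C4, C9 is a plain methylene, and C7 carries one hydrogen plus the varied group. The bond changes are the same in both reactions: C7-S3 breaks and C9-S3 breaks. No bond forms between atoms that were apart. C7-C8 rises to a double bond, C4-C9 rises to a double bond, and C8-C4 drops to a single bond. Sulfur leaves with its two oxygens as sulfur dioxide. The other product is the open chain C7, C8, C4, C9 with two double bonds, a diene ending in the methylene at C9. The one change is the group on C7: in the tert-butoxy member an oxygen bonded to C7 carries the tert-butyl unit, and in the tert-butyl member the central carbon of that unit is bonded straight to C7. This group sits directly on a reacting atom, at one end of the breaking bond C7-S3. It stays on C7 in the diene, where it and C4 are drawn trans across C7-C8.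

No structure is optimised anew for the other kind of energy: geometries and harmonic frequencies are those of B3LYP-D3(BJ)/def2-SVP; two barriers that lie 1.0 kcal/mol or less apart count as too close to call; either member's barrier starts from the reactant at its lowest located minimum; every barrier below is computed at B3LYP-D3(BJ)/def2-SVP in the gas phase; the zero-point-corrected energy is the electronic energy plus the zero-point energy of the harmonic vibrations.

In electronic energy the barrier is 10.7 kcal/mol for the tert-butoxy member and 18.3 kcal/mol for the tert-butyl member: the tert-butoxy member has the lower one, by 7.6 kcal/mol.

In the zero-point-corrected energy one finds a barrier of 9.2 kcal/mol for the tert-butoxy member and of 16.2 kcal/mol for the tert-butyl member: the tert-butoxy member has the lower one, by 7.0 kcal/mol.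

The change from electronic energy to the zero-point-corrected energy moves the tert-butoxy member's barrier by -1.5 kcal/mol and the tert-butyl member's by -2.1 kcal/mol; the gap between the two, counted as the tert-butyl member's barrier less the tert-butoxy member's, changes from +7.6 kcal/mol to +7.0 kcal/mol, by 0.6 kcal/mol.

Taking the counted pairs of the class together, 397 pairs of 293 reactions, by size, the median move is 1.9 kcal/mol for a barrier and 0.2 kcal/mol for a gap, and eight gaps of ten move by 0.3 kcal/mol or less; the order that is called in electronic energy, in 225 pairs, stands in the zero-point-corrected energy in 211, is turned round in none and is too close to call in 14; this pair is one of those counted.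

For a further pair of this class, the gap in electronic energy stands for the gap in the zero-point-corrected energy, give or take 0.3 kcal/mol in eight cases of ten; a single barrier is another matter: its median move, 1.9 kcal/mol, is at least twice the gap's, 0.2 kcal/mol; what is counted is how the change of the kind of energy carries through a pair, not the error of the harmonic treatment.

For this pair the gap's move is 0.6 kcal/mol: beyond the 0.3 kcal/mol of eight in ten; and the order stands: the lower barrier is the tert-butoxy member's in electronic energy and in the zero-point-corrected energy.

How often such an estimate holds was counted on some computed cases of the class; for further cases it may hold less often.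

Outside that comparison, on the same geometries, the more reliable ωB97M-V/def2-TZVP gives electronic barriers of 23.1 kcal/mol for the tert-butoxy member and 31.0 kcal/mol for the tert-butyl member.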